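Which bonds have to be made and broken in the step `[CH:1]#[N+:7][S-:8].CC(C)N(C)[C:6]#[N:2]>>CC(C)N(C)[c:6]1[s:8][n:7][cH:1][n:2]1`, and what do the two sides of the drawing place at the reacting atoms? The bonds to be made are C1-N2 and S8-C6, and no bond breaks outright. As drawn, from left to right, this step is a 1,3-dipolar cycloaddition of a nitrile sulfide to a nitrile. On the left stands the nitrile sulfide, a chain of three heavy atoms: C1 carries one hydrogen and a triple bond to N7, N7 bears the formal positive charge, and the terminal S8 bears the formal negative charge. Its partner is a nitrile in which C6 has a triple bond to N2, and the remaining bond of C6 goes to an amine nitrogen carrying a methyl group and an isopropyl group. On the right stands one molecule with no formal charges, built on a five-membered ring in which the nitrile sulfide supplies C1, N7 and S8 and the nitrile supplies C6 and N2. C1-N7 and N2-C6, drawn as triple bonds in the reactants, are ring bonds in the product. Outside the ring, C1 bears a hydrogen and C6 bears the amine nitrogen, while S8, N7 and N2 carry no substituent. The comparison is of electronic energies in the gas phase; the geometries come from B3LYP-D3(BJ)/def2-SVP and stay the same at both levels; reaction energies are differences between the separate, relaxed molecules of the two sides. This step's reaction energy is -63.0 kcal/mol at B3LYP-D3(BJ)/def2-SVP and -59.5 kcal/mol at B3LYP-D3(BJ)/def2-TZVP; the shift is +3.5 kcal/mol. Among the 61 steps counted for this class, the same change of level shifts the reaction energy by +3.3 kcal/mol in the median, by +2.6 kcal/mol to +4.0 kcal/mol in eight of ten; this step is among those counted and lies inside that span. On a further step of the class, its reaction energy at B3LYP-D3(BJ)/def2-SVP plus 3.3 kcal/mol stands for the one at B3LYP-D3(BJ)/def2-TZVP, allowing 0.7 kcal/mol, that span's farthest reach from its median; that margin is on the change of level alone. Applied to this step, the rule turns -63.0 kcal/mol into -59.7 kcal/mol (plus 3.3 kcal/mol), against -59.5 kcal/mol at B3LYP-D3(BJ)/def2-TZVP, a gap of 0.2 kcal/mol, inside the margin.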